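`C[CH:7]([C:6](=O)O)[CH2:3][O:4]C=O`

The reactant carries a carboxylic acid and a formate ester on neighbouring carbons: C7 bears a methyl group, one hydrogen and the acid carbon C6, and the methylene carbon C3 beside it bears O4, the oxygen that ties the formyl group to the chain: `C[CH:7]([C:6](=O)O)[CH2:3][O:4]C=O>>C[CH:7]=[CH2:3].O=C[O:4][C:6](=O)O`. What changes in this step is this: a carbon-oxygen bond forms, a carbon-carbon bond breaks, a carbon-oxygen bond breaks and a carbon-carbon single bond becomes a double bond; the class of this step holds steps that start from one molecule, taken from two public data sets and computed anew, that share one pattern of such changes with it. The class takes in which changing bonds share an atom and leaves out all else in a structure; in size the members go up to 10 non-hydrogen atoms. C6 carries a carbonyl oxygen and a hydroxyl group, and C3 and C7 are saturated carbons joined by a single bond. Four bonds change, and each of the atoms C3, O4, C6 and C7 takes part in two of them. C7-C6 and C3-O4 break, which takes the acid carbon and the formate oxygen off the three-carbon chain. The new bond C6-O4 forms between those two atoms, and at the saddle point the reacting atoms make up a ring of four atoms. Two molecules come out. In propene, `[CH2:3]=[CH:7]C`, C7-C3 rises to a double bond, with the methyl group and one hydrogen on C7 and two hydrogens on C3. In the other molecule, `O=C[O:4][C:6](=O)O`, O4 bridges the formyl carbon and C6, which gives an anhydride of formic and carbonic acid. The two barriers told here count from the minimum at the reactant end of the path; in this class one molecule passes through the saddle point; all at B3LYP-D3(BJ)/def2-SVP in the gas phase, the geometries and harmonic frequencies too. Vibrations keep half a quantum each even at absolute zero: the zero-point energy; its change on the way to the saddle point goes into the barrier. The electronic barrier of this step, 73.5 kcal/mol, becomes 69.6 kcal/mol with zero-point energy: the correction amounts to -3.9 kcal/mol. -3.1 kcal/mol is the median correction over 325 of the class's steps, and -4.3 kcal/mol to -2.0 kcal/mol holds four in five of them; the step told here lies inside that range. With only the electronic barrier of a further step in hand: take off 3.1 kcal/mol, keep 1.2 kcal/mol as margin; at least four of five counted steps lay inside. 73.5 kcal/mol less 3.1 kcal/mol leaves 70.4 kcal/mol; computed: 69.6 kcal/mol; the gap, 0.8 kcal/mol, lies inside the margin.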